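Start at the reactant end of the path, with every bond as drawn and the ring whole: `C[C:6]1=[C:1](C(=O)C(F)(F)F)[O:4][C:7](=[O:8])[C:10]1=[O:5]>>C[C:6]([C:1](C(=O)C(F)(F)F)=[O:4])=[C:10]=[O:5].[C-:7]#[O+:8]`.

The step drawn here, read from left to right, is a loss of carbon monoxide from a furan-2,3-dione to an alpha-oxoketene.

Going through the reactant `C[C:6]1=[C:1](C(=O)C(F)(F)F)[O:4][C:7](=[O:8])[C:10]1=[O:5]` atom by atom, it is one five-membered ring of four carbons and one oxygen: C6, C1, O4, C7, C10, and back to C6. C6 and C1 share the one carbon-carbon double bond of the ring. C7 and C10 are neighbours, and each carries a carbonyl oxygen outside the ring: O8 on C7, O5 on C10. C7 sits between O4 and C10, so both of its ring bonds are the ones to watch.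

Now what sits on these atoms. C6 bears a methyl group. C1 bears a carbonyl group whose carbon carries a trifluoromethyl group; that carbonyl has no label and is drawn the same on both sides. O4 has just its two ring neighbours. C7 and C10 bear nothing beyond O8 and O5. None of the five ring atoms carries a hydrogen.

Bond by bond, then. O4-C7 breaks. C7-C10 breaks. Those are the two bonds that break, and no bond forms between atoms that were apart. C7 and O8 leave as `[C-:7]#[O+:8]`, carbon monoxide, drawn with a formal negative charge on C7 and a formal positive charge on O8. The link between those two atoms is drawn double in the ring and triple in the small product.

What remains is the open chain `C[C:6]([C:1](C(=O)C(F)(F)F)=[O:4])=[C:10]=[O:5]`, the alpha-oxoketene. O4-C1 rises to a double bond, so the old ring oxygen ends as a carbonyl oxygen on C1. C6-C1 drops to a single bond. C10-C6 rises to a double bond. C10 now has double bonds to both C6 and O5, which makes up the ketene end of the chain, with the methyl group still on C6. At the other end, C1 stands directly beside the carbonyl carbon that holds the trifluoromethyl group, so the chain carries two adjacent carbonyl groups next to the ketene end.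

Counted from the minimum at the reactant end of the path, the energies are electronic, at B3LYP-D3(BJ)/def2-SVP in the gas phase; how far a bond has come is measured by the share made of its change in Wiberg bond order from end to end of the path.

32.0 kcal/mol up to the saddle point, +21.1 kcal/mol from end to end of the path.

The saddle point has O4-C7 at 2.13 Å (bond order 0.21) and C7-C10 at 2.07 Å (bond order 0.36).

The 158 steps of its class, computed alike, have a median of 69% for how far the two breaking bonds have come at the saddle point, and eight of ten lie between 65% and 74%; here it is 69% on the mean: this step lies inside that span.

Up to a reaction energy of +18.8 kcal/mol, their median, these steps make up the less uphill half, with saddle points at a median of 67%; the other half at 72%: in this class the bonds have come less far at the saddle points of the less uphill steps; this step is of the more uphill half.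

Three classes computed alike, in the order of their median reaction energies, each with that median and with the median of how far the bonds have come at its saddle points: 273 steps of the kind a 1,3-dipolar cycloaddition of a nitrile imine to an alkene: -56.0 kcal/mol, 23%; 174 steps of the kind a 6 pi electrocyclic ring closure: -22.7 kcal/mol, 40%; this step's own class, 158 steps: +18.8 kcal/mol, 69%.

Over the steps of this step's class the bond in O4-C7's place is the further along at the saddle point in 78 of every 100, the one in C7-C10's place in 0; in 22 the two are level or no call can be made; in this step O4-C7 is the further along.

A next step of this step's class has 5 points to allow for around the class's median: eight of ten or more of its steps keep within that; less far the less uphill that next step is. This step's reaction energy is better taken from ωB97M-V/def2-TZVP, which on the same geometries gives +13.9 kcal/mol. At ωB97M-V/def2-TZVP the median reaction energy for this step's class would be about +12 kcal/mol in place of +18.8 kcal/mol.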